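Four atoms make up the ring in which the bonds change at the saddle point of `C=[CH:8][O:5][C:6](=C)[NH:3]C>>C=[CH:8][NH:3]C.C=[C:6]=[O:5]`: N3, C6, O5 and C8. A carbon-nitrogen bond forms, a carbon-nitrogen bond breaks, a carbon-oxygen bond breaks and a carbon-oxygen single bond becomes a double bond: this step and the other members of its class, steps that start from one molecule, taken from two public data sets and computed anew, share this pattern of bonds. For the class it counts which bonds change and which of them share an atom, nothing else in the molecule; no member has more than 10 non-hydrogen atoms.

The reactant `C=[CH:8][O:5][C:6](=C)[NH:3]C` is one open-chain, neutral molecule built around C6. This carbon has three neighbours as drawn: O5, N3 and a methylene end held by a double bond. It carries no hydrogen. O5 is an ether oxygen with single bonds to C6 and C8, and it also carries no hydrogen. C8 is the inner carbon of a vinyl group, with one hydrogen and a double bond to its own methylene end. N3 is a secondary amine nitrogen with one hydrogen, a methyl group and a single bond to C6. In the reactant, N3 and C8 stand three bonds apart, by way of C6 and O5.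

At C8, C8-O5 breaks and N3-C8 forms. At C6, N3-C6 breaks and C6-O5 rises to a double bond. One molecule gives two. In `C=[CH:8][NH:3]C`, N3 now bears the vinyl carbon C8. In `C=[C:6]=[O:5]`, a ketene, C6 now bears two double bonds, one to O5 and one to its methylene carbon.

In this class one molecule passes through the saddle point; its barriers here are measured from the minimum at the reactant end of the path, at B3LYP-D3(BJ)/def2-SVP, gas phase, on that level's own geometries and harmonic frequencies. Zero-point energy is what a molecule's vibrations keep at absolute zero; a barrier takes in its change from starting point to saddle point. In electronic energy the barrier is 52.8 kcal/mol, with zero-point energy 51.6 kcal/mol: this step's correction comes to -1.2 kcal/mol. 123 steps counted for the class: a median correction of -1.9 kcal/mol, four in five between -2.9 kcal/mol and -1.2 kcal/mol; this step's correction lies at the upper end of that range. For a further step of the class: its electronic barrier less 1.9 kcal/mol, margin 1.0 kcal/mol: enough in at least four of five counted steps. Here: 52.8 kcal/mol less 1.9 kcal/mol leaves 50.9 kcal/mol, against 51.6 kcal/mol computed: 0.7 kcal/mol apart, inside the margin.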